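`N#CC[N:9]=[N+:7]=[N-:3].C=CC[CH:1]=[CH2:5]`

Let us put the two molecules on the board and begin where the forecaster began. The forecaster thought of an azide adding across an end-of-chain alkene that carries only an allyl group. It reasoned that neither molecule would be strongly polarised or activated by conjugation. The barrier should therefore sit in the range that the forecaster pictured for thermal additions of azides to plain olefins. For the geometry, the forecaster argued that the cyanomethyl group would make the azide somewhat electrophilic, and that the alkyl group on C1 would make C5 the nucleophilic end of the alkene. The N3-C5 contact was therefore expected to be the shorter one, and N9-C1 was expected to be somewhat longer. With such a barrier and a ring product that the forecaster judged to give back only some energy, the saddle point should be central.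

Now we name things properly: partner A is `N#CC[N:9]=[N+:7]=[N-:3]`, which bears N3, N7 and N9, and partner B is `C=CC[CH:1]=[CH2:5]`, which bears C1 and C5. On the drawing, `N#CC[N:9]=[N+:7]=[N-:3].C=CC[CH:1]=[CH2:5]>>C=CC[C@H:1]1[N:9](CC#N)[N:7]=[N:3][CH2:5]1`, N9 carries the cyanomethyl group and C1 carries the allyl group. N9-C1 forms and N3-C5 forms, so a ring of five atoms closes in the product `C=CC[C@@H]1CN=NN1CC#N`. The reacting atoms at the saddle point make a ring of five atoms as well, and the path runs in one stage.

We ask for the geometry at the top of the path. The optimised saddle point has N9-C1 measuring 2.20 Å at the transition state. On that distance, the forecast of 2.30 Å for N9-C1 was 0.10 Å too long, which counts as a hit. Its companion on the other side of the ring is N3-C5 measuring 2.09 Å. The forecast of 2.15 Å for N3-C5 was 0.06 Å too long, which counts as a hit. For scale, the finished ring shows N9-C1 measuring 1.47 Å at the product end of the path and N3-C5 measuring 1.48 Å. The motion across the top has a single imaginary frequency of 362i cm-1, and of the stretching of the two forming bonds in the imaginary mode, N3-C5 makes up 62%.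

How far along is the bonding there? A word on terms: by bond order is meant the Wiberg bond order in the IAO basis, by charge the IAO charge, at B3LYP-D3(BJ)/def2-SVP. In those terms N9-C1 has covered 30% of the way to its product bond order at the transition state, and N3-C5 has covered 39% of the way to its product bond order. Within the azide we find N9-N7 with a bond order of 1.40 and N7-N3 with a bond order of 2.07, and in the alkene C1-C5 with a bond order of 1.54. Averaging over the new bonds, the two forming bonds have made 35% of their change in bond order on average. As to where the saddle point lies on the path, the blind forecast that the transition state would be central does not hold: this is an early transition state.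

Which way do electrons move between the two? In the frontier orbitals, the gap from the HOMO of partner B to the LUMO of partner A at B3LYP-D3(BJ)/def2-SVP, 5.4 eV, is smaller than the gap from the HOMO of partner A to the LUMO of partner B at B3LYP-D3(BJ)/def2-SVP, 8.1 eV. In the charges, partner A has taken up 0.12 e of charge at the transition state.

Only now do we turn to energies, and we fix the convention: the level is ωB97M-V/def2-TZVP//B3LYP-D3(BJ)/def2-SVP in the gas phase and the energies are given in electronic energy, unless something else is named; a barrier is counted from the complex of the two partners. We split the climb from the separated molecules into its parts: the 22.5 kcal/mol of electronic energy to distort partner A, the 7.2 kcal/mol of electronic energy to distort partner B and the electronic interaction energy of -18.3 kcal/mol between them add up to the barrier of 11.4 kcal/mol in electronic energy above the separated molecules at B3LYP-D3(BJ)/def2-SVP in the gas phase. Across the whole step, the calculation gives a reaction energy in electronic energy between the minima at the two ends of the path at ωB97M-V/def2-TZVP//B3LYP-D3(BJ)/def2-SVP in the gas phase that comes to -28.5 kcal/mol. What remains on the board is the height of the saddle point above the complex, for which we obtain a barrier in electronic energy above the complex of the two partners at ωB97M-V/def2-TZVP//B3LYP-D3(BJ)/def2-SVP in the gas phase that comes to 22.4 kcal/mol. For this height, the blind forecast of 27.5 kcal/mol for the barrier in electronic energy above the complex of the two partners at ωB97M-V/def2-TZVP//B3LYP-D3(BJ)/def2-SVP in the gas phase was 5.1 kcal/mol too high.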